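What is asked: how far along its path does the saddle point of this step lie, and where does that stand among the steps of its class?

At the reactant end of the path, before any bond has started to change, the two molecules are as drawn on the left of the arrow, and the whole step, with its reacting atoms labelled, is `COC(=O)[N-:5]/[N+:3](C)=[N:4]/C.CC(=O)O[CH:9]=[CH2:6]>>COC(=O)[N:5]1[N:3](C)[N:4](C)[CH2:6][C@@H:9]1OC(C)=O`. As drawn, from left to right, this step is a 1,3-dipolar cycloaddition of an azimine to an alkene.

The azimine, `C/[N:4]=[N+:3](\C)[N-:5]C(=O)OC`, is an open chain of three nitrogen atoms, N5, N3 and N4. N3, in the middle, carries a formal positive charge and a methyl group. N5, at one end of the chain, carries a formal negative charge and is single-bonded to N3; the carbonyl carbon of a methoxycarbonyl group sits directly on it. N4, at the other end, carries a methyl group and is double-bonded to N3. The alkene, `[CH2:6]=[CH:9]OC(C)=O`, is vinyl acetate, with C9 and C6 joined by a double bond. C9 bears the oxygen of the acetate group and one hydrogen. C6 is a methylene end with two hydrogens and no other group.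

Two bonds form between the molecules. N4-C6 forms between the methyl-bearing end of the azimine and the methylene end of the alkene. N5-C9 forms between the end with the methoxycarbonyl group and the carbon with the acetate oxygen. Within the azimine, N4-N3 drops to a single bond. Within the alkene, C6-C9 drops to a single bond. The step as drawn breaks no bond outright, and it passes through an endo transition state.

The product, `COC(=O)[N:5]1[C@@H:9](OC(C)=O)[CH2:6][N:4](C)[N:3]1C`, is a saturated five-membered ring of N5, N3, N4, C6 and C9: three nitrogen atoms in a row, then two carbon atoms. The formal charges on N5 and N3 are gone. Each ring nitrogen keeps the group it carried in the azimine, the methoxycarbonyl group on N5 and a methyl group each on N3 and N4. C9 is now a stereocentre, bonded to N5, to C6, to the acetate oxygen and to one hydrogen. C6 is a ring methylene group bonded to N4.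

Energies are electronic, at B3LYP-D3(BJ)/def2-SVP in the gas phase, counted from the complex of the two partners; how far a bond has come means the share made of its change in Wiberg bond order between the path's two ends. 16.0 kcal/mol is the barrier, -29.7 kcal/mol the reaction energy. At the saddle point N4-C6 measures 2.03 Å (bond order 0.47) and N5-C9 measures 2.09 Å (bond order 0.36). The 45 steps of its class, computed alike, have a median of 39% for how far the two forming bonds have come at the saddle point, and eight of ten lie between 35% and 41%; here it is 42% on the mean: this step lies at the upper edge of that span, within a point of its end. These steps split at their median reaction energy, -26.9 kcal/mol: the more downhill half has its saddle points at a median of 38%, the other half at 40%: in this class the bonds have come less far at the saddle points of the more downhill steps; this step is of the more downhill half. Its class beside two others computed alike, in the order of their median reaction energies; each gives that median and the median of how far the bonds have come at the saddle points: a 1,3-dipolar cycloaddition of a nitrone to an alkyne, 223 steps: -43.3 kcal/mol, 31%; this step's class, 45 steps: -26.9 kcal/mol, 39%; a 1,5-electrocyclisation of a vinyldiazo compound to a 3H-pyrazole, 58 steps: -2.4 kcal/mol, 41%. A next step of this step's class has 4 points to allow for around the class's median: eight of ten or more of its steps keep within that; less far the more downhill that next step is. At the more reliable ωB97M-V/def2-TZVP the median reaction energy for the 1,5-electrocyclisation of a vinyldiazo compound to a 3H-pyrazole would be about -9 kcal/mol in place of -2.4 kcal/mol.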